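`CC(=O)OC[C:6]#[N+:2][N-:7][C:1](c1ccccc1)=[O:4]`

Which bonds among C6, N2, N7, C1 and O4 have to be made and broken in the reaction `CC(=O)OC[C:6]#[N+:2][N-:7][C:1](c1ccccc1)=[O:4]>>CC(=O)OC[c:6]1[n:2][n:7][c:1](-c2ccccc2)[o:4]1`, and what barrier does the calculation give for this step?

The step drawn here, read from left to right, is a ring closure of an N-acyl nitrile imine to a 1,3,4-oxadiazole.

C6-O4 has to be made, and it is the one new bond of the step. No bond has to be broken outright; three bonds change their order instead. C1-O4 drops to a single bond. N7-C1 rises to a double bond. C6-N2, a triple bond in the reactant as drawn, becomes a double bond.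

In the reactant the five reacting atoms form an open chain. C6 is triply bonded to N2, N2 is bonded to N7, N7 is bonded to C1, and C1 carries O4 as a carbonyl oxygen. N2 bears the formal positive charge and N7 the formal negative charge. C6 and O4 are the two ends of this chain, and they are the atoms that the new bond joins. Beyond the chain, C6 carries a methylene group whose oxygen belongs to an acetate ester, and C1 carries a phenyl ring. None of the bonds in the ester group or the phenyl ring stands among those that change.

What is new in the product is a five-membered ring of two carbon atoms, two nitrogen atoms and one oxygen atom, with C6 bearing the methylene group, C1 bearing the phenyl ring, and both formal charges gone.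

Gas phase, electronic energies, barriers from the reactant at its lowest located minimum; the geometries come from B3LYP-D3(BJ)/def2-SVP.

At B3LYP-D3(BJ)/def2-SVP this step's barrier is 6.6 kcal/mol, at B3LYP-D3(BJ)/def2-TZVP 6.2 kcal/mol: a move by -0.4 kcal/mol.

For that change the class's median is -0.2 kcal/mol over 97 steps computed alike; eight of ten lie between -0.9 kcal/mol and -0.1 kcal/mol; this step lies inside that span.

The class's median move, -0.2 kcal/mol, is small: what counts on a next step of this class computed alike is the allowance: the barrier at B3LYP-D3(BJ)/def2-SVP with the median added came within 0.7 kcal/mol of the barrier at B3LYP-D3(BJ)/def2-TZVP in eight of ten or more of these steps.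

For this step too the sum came within the allowance: 6.4 kcal/mol, 0.2 kcal/mol from its barrier at B3LYP-D3(BJ)/def2-TZVP; without the median added the miss is 0.4 kcal/mol; this step is itself among the 97 steps counted.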